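`Clc1ccc(/[CH:4]=[S+:1]/[O-:3])cc1.C1CC1[C:8]#[CH:7]>>Clc1ccc([C@@H:4]2[S:1][O:3][CH:7]=[C:8]2C2CC2)cc1`

`CC(C)/[CH:4]=[S+:1]/[O-:3].C1CC1[C:8]#[CH:7]>>CC(C)[C@H:4]1[S:1][O:3][CH:7]=[C:8]1C1CC1`

Each of the two reactions drawn here, read from left to right, is a 1,3-dipolar cycloaddition of a sulfine (a thiocarbonyl oxide) to an alkyne.

The single change between the two structures is the group on C4: a 4-chlorophenyl ring in the 4-chlorophenyl member, an isopropyl group in the isopropyl member. Everything else in the two drawings is identical, so one description covers both.

The sulfine first. C4 carries the varied group and one hydrogen and is double-bonded to S1. S1 has the formal positive charge and is bonded to O3, which has the formal negative charge. The partner is the same terminal alkyne in both members: C7 carries the hydrogen, C8 carries a cyclopropyl ring, and C8-C7 is a triple bond.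

Two bonds form: C4-C8 and O3-C7. C4-S1 drops to a single bond, and C8-C7 drops to a double bond. No bond is drawn as breaking, and S1 stays attached to both C4 and O3.

Position of the change: the varied group sits directly on C4, an atom that gains a bond. The cyclopropyl ring sits on C8, the other end of that new bond, and is common to both members.

Each product is a neutral five-membered ring, running C4, S1, O3, C7, C8 and back to C4, with the double bond between C7 and C8. C4 is a drawn stereocentre holding the varied group and a hydrogen.

The energies in both media rest on the geometries optimised in the gas phase; every barrier below is an electronic energy at B3LYP-D3(BJ)/def2-SVP; a gap is called only where it is larger than 1.0 kcal/mol; either member's barrier starts from the separated molecules. The 4-chlorophenyl member comes to a barrier of 10.1 kcal/mol in the gas phase, the isopropyl member to one of 12.7 kcal/mol; the gap is 2.6 kcal/mol, and the lower barrier is the 4-chlorophenyl member's. In a conductor-like polarizable continuum model of toluene one finds a barrier of 12.0 kcal/mol for the 4-chlorophenyl member and of 14.4 kcal/mol for the isopropyl member; between the two lies a gap of 2.4 kcal/mol, the 4-chlorophenyl member being the lower. The barriers move by +1.9 kcal/mol for the 4-chlorophenyl member and by +1.7 kcal/mol for the isopropyl member between the gas phase and the conductor-like model of toluene; the isopropyl member's barrier less the 4-chlorophenyl member's makes a gap of +2.6 kcal/mol before the change and of +2.4 kcal/mol after, a move of 0.2 kcal/mol. For the 562 pairs counted in this class, which 457 reactions make up, by size, the median move is 1.6 kcal/mol for a barrier and 0.2 kcal/mol for a gap, and eight gaps of ten move by 0.5 kcal/mol or less; counted over the 276 pairs whose gap is called in the gas phase: the same order in the conductor-like model of toluene in 243, the other order in none, too close to call in 33; this pair is one of those counted. When a further pair of the class is taken up, carry the gap over from the gas phase to the conductor-like model of toluene unchanged and allow 0.5 kcal/mol, which covers eight cases of ten; against a gap's 0.2 kcal/mol, a barrier's own median move is 1.6 kcal/mol: twice as much or more; the 0.5 kcal/mol comes from the spread of the gaps' moves and says nothing of the error of the continuum model. With 0.2 kcal/mol, the move of this pair's gap lies within the allowance of 0.5 kcal/mol; the order of the two holds, with the 4-chlorophenyl member the lower in the gas phase as in the conductor-like model of toluene.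

How often such an estimate holds was counted on some computed cases of the class; for further cases it may hold less often.

Oxidised sulfur needs a larger basis than def2-SVP. Outside that comparison, on the same geometries, the more reliable ωB97M-V/def2-TZVP gives gas-phase barriers of 20.0 kcal/mol for the 4-chlorophenyl member and 23.4 kcal/mol for the isopropyl member.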